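In `C=[C:2](C)[O:4]/[CH:6]=[C:7](\C)O>>C=[C:2](C)[C@:7](C)(O)[CH:6]=[O:4]` the bond C7-C2 has to be made and the bond C2-O4 broken. A carbon-carbon bond forms, a carbon-oxygen bond breaks, a carbon-oxygen single bond becomes a double bond and a carbon-carbon double bond becomes a single bond: this step and the other members of its class, steps that start from one molecule, taken from a public data set and computed anew, share this pattern of bonds. For the class it counts which bonds change and which of them share an atom, nothing else in the molecule; no member has more than 10 non-hydrogen atoms.

What is the reactant? An open-chain ether, with O4 standing between two alkene carbons. On one side is C2, which carries a methyl group and is joined by its double bond to a methylene end. On the other side is C6, which bears one hydrogen and is joined by its double bond to C7. C7 carries a methyl group and a hydroxyl group, and C6 and C7 with that hydroxyl group make up an enol.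

Which other bonds among these atoms change? C6-O4 rises to a double bond, and C7-C6 drops to a single bond.

What do the reacting atoms form on the way? At the saddle point C2, O4, C6 and C7 form a ring of four atoms.

What is new in the product? It is an open-chain aldehyde, with O4 as the carbonyl oxygen on C6. C7 now bears four different groups: the methyl group, the hydroxyl group, the aldehyde carbon C6 and the alkenyl carbon C2, and it is a stereocentre as drawn. C2 now bears C7 where O4 stood.

Counted from the minimum at the reactant end of the path: electronic energies, gas phase, geometries from B3LYP-D3(BJ)/def2-SVP throughout. At B3LYP/def2-SVP this step's barrier is 72.1 kcal/mol, at B3LYP-D3(BJ)/def2-SVP 69.8 kcal/mol: a move by -2.3 kcal/mol. The 82 steps of its class computed alike show -0.6 kcal/mol in the median for that change, eight of ten between -1.8 kcal/mol and -0.1 kcal/mol: this step lies under the lower end of that span. A median move of -0.6 kcal/mol is less than the scatter around it: the allowance counts for more than the median; for a next step of this class computed alike, add the class's median to its barrier at B3LYP/def2-SVP and allow 1.2 kcal/mol either way for the barrier at B3LYP-D3(BJ)/def2-SVP: of the steps counted, eight of ten or more bear that out. On this step itself the barrier at B3LYP/def2-SVP lies 2.3 kcal/mol from the one at B3LYP-D3(BJ)/def2-SVP; the median added brings it to 71.5 kcal/mol, 1.7 kcal/mol away: outside the allowance. This step is itself among the 82 steps counted.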